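`C[C:6]1(C)[N:7]=[N:3][C:5](C)(C)[S:9]1`

Which groups sit at the reacting atoms? C6 and C5 each carry two methyl groups, and the reaction as drawn is `C[C:6]1(C)[N:7]=[N:3][C:5](C)(C)[S:9]1>>C[C:6](C)=[S+:9][C-:5](C)C.[N:7]#[N:3]`.

The step drawn here, read from left to right, is a loss of dinitrogen from a 2,5-dihydro-1,3,4-thiadiazole to a reactive thiocarbonyl ylide, which goes on to a thiirane in the Barton-Kellogg olefination.

What stands on the left side? There is one molecule, `C[C:6]1(C)[N:7]=[N:3][C:5](C)(C)[S:9]1`, a five-membered ring of C6, N7, N3, C5 and S9 in which N7 and N3 are joined by a double bond.

What stands on the right side? There are two molecules: `[N:7]#[N:3]`, which holds N7 and N3, and the open chain `C[C:6](C)=[S+:9][C-:5](C)C`, which holds C6, S9 and C5.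

Which bonds are gone, and which are new? Two bonds break, C6-N7 and N3-C5. The right side has no bond between atoms that were unbonded on the left.

Which drawn bonds change their order? N7-N3 rises to a triple bond, and C6-S9 rises to a double bond.

Where do formal charges stand? The left side has none. In the ylide as drawn, S9 bears a positive formal charge and C5 a negative one.

Each reaction energy is the difference between the separate, relaxed molecules of the two sides: what the product side has, less what the reactant side has; throughout this class one molecule becomes two; a single level serves throughout, B3LYP-D3(BJ)/def2-SVP in the gas phase, for geometries and harmonic frequencies too. A correction of -5.0 kcal/mol leads from this step's reaction energy of 19.5 kcal/mol in electronic energy to 14.5 kcal/mol with zero-point energy. Every vibration keeps some energy even at absolute zero, its zero-point energy; where one molecule splits, some of its vibrations turn into translation and rotation of the two parts, which takes from the product side's zero-point energy. Whatever the class, over 8,144 computed steps in which one molecule becomes two, the largest with 24 non-hydrogen atoms, the correction has a median of -3.8 kcal/mol, and four in five lie between -5.0 kcal/mol and -2.4 kcal/mol; for any such step of a class not counted here: take 3.8 kcal/mol off its electronic reaction energy; margin 1.4 kcal/mol. For the 31 steps counted in this class alone the correction has a median of -4.5 kcal/mol and spans -5.0 kcal/mol to -4.2 kcal/mol in four cases of five; this step's own correction lies at the lower end of that range. The class's rule gives a further step's reaction energy with zero-point energy as its electronic reaction energy less 4.5 kcal/mol, give or take 0.5 kcal/mol, as far as that range reaches from the median; such a margin covers the correction alone and says nothing of how accurate either reaction energy is. The coarser rule, worked on this step, gives 15.7 kcal/mol where the calculation has 14.5 kcal/mol: 1.2 kcal/mol apart, inside the coarser rule's margin of 1.4 kcal/mol. Worked with the class's median, 19.5 kcal/mol less 4.5 kcal/mol comes to 15.0 kcal/mol, 0.5 kcal/mol from the computed 14.5 kcal/mol, inside the class's margin of 0.5 kcal/mol; here the class's rule comes nearer. For steps of this kind the more reliable ωB97M-V/def2-TZVP puts the electronic reaction energy about 4 kcal/mol lower than B3LYP-D3(BJ)/def2-SVP does, which would make it about +16 kcal/mol for this step.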